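`CC[C@H](C)[C@@H]1NC([C@H:1]([CH2:7]C(C)C)[N:2]([C:8](=[O:5])[C@H:6]2[C@@H]([CH2:3]2)c2ccccc2)[CH2:4]1)=O`

Start at C8-N2, the bond that carries the whole motion. `CC[C@H](C)[C@@H]1NC([C@H:1]([CH2:7]C(C)C)[N:2]([C:8](=[O:5])[C@H:6]2[C@@H]([CH2:3]2)c2ccccc2)[CH2:4]1)=O` What happens here is a turn around the carbon-nitrogen bond in a tertiary amide. No bond forms or breaks along the way, and the start and the end share one drawing. Take the carbon end first: C8 holds the carbonyl oxygen O5 and also C6, a member of a cyclopropane ring. The next ring carbon bears a phenyl group, and the third corner is the methylene C3. Now take the nitrogen end: N2 belongs to a six-membered ring, and that ring gives it two neighbours, C1 and C4. How do you tell them apart? C1 carries an isobutyl chain through C7 and is bonded to the ring's own amide carbonyl, while C4 is a methylene leading on to the ring carbon with the branched butyl group. Both geometries and energies were taken from a neural network potential, OrbMol v2. The drawing leaves several things open, and you can take them one at a time.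

Which neighbour of N2 faces O5? C1 and C4 trade places: C1 is on the side of O5 in the starting form, C4 in the final form. How does the turn run? The dihedral angle O5-C8-N2-C4 goes from about 175° through 69° at the top of the barrier to about 5°. At the top of the barrier the dihedral angle O5-C8-N2-C1 comes to -59°; it is about -10° in the starting form and about -170° in the final form. What does that look like at the summit? At the top of the barrier both groups on N2 lean toward O5, one on each face of the carbonyl plane. Does N2 keep its shape? In the starting form the total of the bond angles around N2 is 359°, at the top of the barrier about 340°, in the final form 360°. And the bond itself? In the starting form C8-N2 is 1.36 Å, at the top of the barrier 1.44 Å, in the final form 1.37 Å. What about the other bonds on C8? C8-O5 is 1.22 Å in the starting form, 1.21 Å at the top of the barrier and 1.22 Å in the final form, and C8-C6 is 1.50 Å in the starting form, 1.48 Å at the top of the barrier and 1.49 Å in the final form. Does the cyclopropane ring stay put? A turn about C8-C6 comes with the motion: the torsion angle N2-C8-C6-C3 is about 155° in the starting form, -153° at the top of the barrier and about -130° in the final form. And the isobutyl chain on C1? C1-C7 turns as well on the way. OrbMol v2 approximates ωB97M-V/def2-TZVPD.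

What does the whole climb cost you? The measure is gas-phase electronic energy, from the starting form, if nothing else is said. The turn takes a 19.6 kcal/mol barrier in electronic energy and a free energy barrier of 19.1 kcal/mol at 298 K and one atmosphere (Grimme's treatment of low modes). The barrier rests on one starting conformer. How do the two ends compare? End minus start is 0.6 kcal/mol in electronic energy, too little to call one the lower, and in free energy at 298 K the end lies at 0.5 kcal/mol against the start. Keep one further route in mind. Only one of the two paths over the top was calculated.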